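`Brc1ccc([CH2:3][OH:1])cc1.CC(C)[CH:5]=[O:7]>>Brc1ccc([CH:3]=[O:1])cc1.CC(C)[CH2:5][OH:7]` and `Brc1ccc([CH2:3][OH:1])cc1.[CH2:5]=[O:7]>>Brc1ccc([CH:3]=[O:1])cc1.[OH:7][CH3:5]`.

Taken from left to right as drawn, the one reaction is an uncatalysed transfer of two hydrogens from an alcohol to a carbonyl group and so is the other.

The single change between the two reactions lies on C5: in the isopropyl member this carbon carries an isopropyl group, and in the hydrogen member a hydrogen stands at that position. On the left-hand side of each reaction stand a benzylic alcohol with a para-bromophenyl ring, its carbon C3 holding O1, and an aldehyde whose carbonyl group joins C5 to O7. On the right-hand side stand an aldehyde with the para-bromophenyl ring, its carbonyl group now joining C3 to O1, and an alcohol with O7 on C5. In both members the right-hand side has two bonds that the left-hand side lacks, H3-C5 and H1-O7, and two bonds are gone, H3-C3 and O1-H1. C3-O1 rises to a double bond, and C5-O7 drops to a single bond. The isopropyl group is bonded directly to C5 on each side, so it sits on an atom whose bonds change: the carbonyl carbon on the left, the carbon holding H3 and O7 on the right. In each case it stands in the other molecule from C3 and O1.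

Neither the kind of energy nor the medium changes: each number is an electronic reaction energy in the gas phase; reactants and products keep the structures optimised at B3LYP-D3(BJ)/def2-SVP, at whichever level their energy is computed; lower means more negative or less positive, and a lower member is named only where the two differ by more than 1.0 kcal/mol; a reaction energy is, for both members, the difference between the separate, relaxed molecules of the two sides, left-hand side subtracted from right-hand side.

At B3LYP-D3(BJ)/def2-SVP the reaction energy of the isopropyl member is -3.5 kcal/mol and that of the hydrogen member -8.7 kcal/mol: a difference of 5.2 kcal/mol, and the hydrogen member lies lower.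

At B3LYP-D3(BJ)/def2-TZVP, -3.3 kcal/mol is computed as the reaction energy of the isopropyl member, -9.5 kcal/mol as that of the hydrogen member; the difference comes to 6.2 kcal/mol, and the lower value belongs to the hydrogen member.

The difference, the hydrogen member's reaction energy less the isopropyl member's, is what a formal exchange would cost or give: the hydrogen member's reaction forwards together with the isopropyl member's backwards.

As the level changes, the isopropyl member's reaction energy shifts by +0.2 kcal/mol, the hydrogen member's by -0.8 kcal/mol; that takes the difference from -5.2 kcal/mol to -6.2 kcal/mol: a change of 1.0 kcal/mol.

For 249 pairs from 225 reactions of the class, one reaction energy shifts by 1.0 kcal/mol and a pair's difference by 0.4 kcal/mol (median sizes); in eight pairs out of ten the difference changes by 0.8 kcal/mol at most; a lower member can be named at B3LYP-D3(BJ)/def2-SVP in 157 pairs: at B3LYP-D3(BJ)/def2-TZVP the same member is lower in 146, the other in none, and the call is too close in 11; this pair was itself counted.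

If a further pair from the class is to be judged, carry the difference at B3LYP-D3(BJ)/def2-SVP over unchanged; eight times out of ten the difference at B3LYP-D3(BJ)/def2-TZVP lies within 0.8 kcal/mol of that; the lower member stays the lower in 146 of 157 pairs that can be ranked; single reaction energies are shifted at least twice as much, 1.0 kcal/mol against 0.4 kcal/mol in the median; what is measured is the change of level, not the error of either level.

Held against that rule, this pair's difference changes by 1.0 kcal/mol, outside the rule's 0.8 kcal/mol; and the hydrogen member keeps the lower reaction energy from B3LYP-D3(BJ)/def2-SVP to B3LYP-D3(BJ)/def2-TZVP.

How often such an estimate holds was counted on some computed cases of the class; for further cases it may hold less often.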